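`C[Si:1](C)(C)[C:9](c1ccc(C(F)(F)F)cc1)=[O:3]`

What stands on each side of this step, and which bonds between which atoms are new on the product side and which are gone?

Three methyl groups sit on Si1, and next to Si1 stands C9, which bears O3 and a benzene ring with a trifluoromethyl group para to C9, in the reaction `C[Si:1](C)(C)[C:9](c1ccc(C(F)(F)F)cc1)=[O:3]>>C[Si:1](C)(C)[O:3][C:9]c1ccc(C(F)(F)F)cc1`. As drawn, from left to right, this step is a 1,2-shift of silicon from carbon to oxygen in an acylsilane.

The reactant, `C[Si:1](C)(C)[C:9](=[O:3])c1ccc(C(F)(F)F)cc1`, is an aryl trimethylsilyl ketone: C9 is its carbonyl carbon, with a double bond to O3 and single bonds to Si1 and to the ring, and O3 is a terminal oxygen with no other partner. The product, `C[Si:1](C)(C)[O:3][C:9]c1ccc(C(F)(F)F)cc1`, is a carbene and an isomer of the reactant, with one molecule on each side of the arrow. In it, C9 has two single bonds, one to the ring and one to O3, and carries no hydrogen. O3 stands between C9 and Si1 as a bridging oxygen, and the trimethylsilyl group is attached to the rest of the molecule through that oxygen.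

One bond is new on the product side: Si1-O3 forms. One bond is gone: Si1-C9 breaks. C9-O3 drops to a single bond, and the product has no carbonyl group. The fourth partner of Si1 is C9 on the left and O3 on the right. C9 ends with two bonds where it had four, with the double bond counted twice.

A reaction energy is the difference between the reactant and the product, each at its lowest located minimum; the energies are electronic, in the gas phase; both levels are run on one set of geometries, from B3LYP-D3(BJ)/def2-SVP. From B3LYP-D3(BJ)/def2-SVP to ωB97M-V/def2-TZVP this step's reaction energy goes from 28.3 kcal/mol to 21.9 kcal/mol; that is a shift of -6.4 kcal/mol. Among the 105 steps counted for this class, the same change of level shifts the reaction energy by -6.6 kcal/mol in the median, by -6.9 kcal/mol to -6.3 kcal/mol in eight of ten; among those counted, this step lies inside that span. For a further step of this class, the class's rule gives that step's reaction energy at ωB97M-V/def2-TZVP as the one at B3LYP-D3(BJ)/def2-SVP less 6.6 kcal/mol; 0.3 kcal/mol is the margin (how far that span reaches from its median); what the margin covers is the shift's spread among the counted steps, not the error of either level. For this step the rule yields 28.3 kcal/mol less 6.6 kcal/mol, that is 21.7 kcal/mol; the value computed at ωB97M-V/def2-TZVP is 21.9 kcal/mol; the difference, 0.2 kcal/mol, is inside the margin.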